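The forecaster thought of polarity on first seeing the structures, and it reasoned that polarity would steer how the two molecules join. The step as drawn is `CC(C)/[CH:1]=[S+:5]/[O-:9].Fc1cc(F)cc([C:8]#[CH:3])c1>>CC(C)[C@H:1]1[S:5][O:9][CH:3]=[C:8]1c1cc(F)cc(F)c1`. The step drawn here, read from left to right, is a 1,3-dipolar cycloaddition of a sulfine (a thiocarbonyl oxide) to an alkyne. Partner A is `CC(C)/[CH:1]=[S+:5]/[O-:9]`, which bears C1, S5 and O9, and partner B is `[CH:3]#[C:8]c1cc(F)cc(F)c1`, which bears C3 and C8.

The drawing can be read atom by atom. In partner A, C1 carries a hydrogen and the isopropyl group and is double-bonded to S5, and S5 is bonded to O9. S5 bears the formal positive charge and O9 the formal negative charge. In partner B, C8 carries the difluorophenyl ring and is triple-bonded to C3, the terminal carbon, which carries a hydrogen. The new bonds are C1-C8 and O9-C3, and a ring of five atoms closes, running C1, S5, O9, C3, C8. C1-S5 drops to a single bond, and the triple bond between C8 and C3 becomes the double bond of the ring. The formal charges of partner A are gone in the product, where C1 is a stereocentre and the aryl ring remains a substituent on C8.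

The forecaster reasoned that O9 would be the nucleophilic end of the three-atom unit. It reasoned that C3 would be the more electrophilic alkyne carbon, and it expected the oxygen-carbon contact to be the more advanced of the two. The forecaster argued that the carbon-carbon contact would stay longer, and it pictured the isopropyl group and the aryl ring meeting at that junction. For the height of the barrier, the forecaster thought the alkyne would be a reluctant partner. It expected the difluorophenyl ring to help by lowering the accepting orbital of the alkyne. It also expected the isopropyl group to raise the donor orbital of the dipole and to add cost near the carbon-carbon junction. The barrier should come from the balance of these effects. The forecaster argued that forming two new bonds at the cost of weaker ones should release much energy and pull the transition state toward the reactants. It reasoned that uneven partial bonding would keep it from that extreme, and it concluded that the transition state would be central.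

The path runs in one stage. How far apart do the reacting ends stand at the saddle point? The optimised structure has C1-C8 measuring 2.40 Å at the transition state. The forecast of 2.35 Å for C1-C8 came out 0.05 Å too short, which counts as a hit. The oxygen-carbon contact comes next, and here the optimised structure has O9-C3 measuring 1.93 Å. The forecast of 2.10 Å for O9-C3 came out 0.17 Å too long. The closed ring has C1-C8 measuring 1.52 Å at the product end of the path and O9-C3 measuring 1.34 Å.

Distances say where the atoms are; bonding is a separate question. The bond orders are of Wiberg's kind, in the IAO basis and the charges are IAO charges, at B3LYP-D3(BJ)/def2-SVP. The two new links at the saddle point carry a bond order of 0.26 for C1-C8 at the transition state and a bond order of 0.41 for O9-C3. The three bonds of the old framework show a bond order of 1.39 for C1-S5, a bond order of 2.40 for C8-C3 and a bond order of 1.10 for S5-O9. C1-C8 has made 26% of its change in bond order, and O9-C3 has made 36% of its change in bond order. On average the two forming bonds stand at 31% of their change in bond order, and the calculation reports a synchronicity of 0.84 at the transition state. The blind forecast that the transition state would be central does not hold: the transition state is early.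

What of the charge between the partners? Partner A has given up 0.05 e of charge at the transition state, and partner B has taken up 0.05 e of charge at the transition state. The oxygen end of the dipole goes from a charge of -0.79 e on O9 at the reactant end of the path to a charge of -0.66 e on O9 at the transition state. The frontier orbitals of the separate partners include the HOMO of partner A at -6.7 eV at B3LYP-D3(BJ)/def2-SVP and the LUMO of partner B at -1.5 eV at B3LYP-D3(BJ)/def2-SVP. The gap from the HOMO of partner A to the LUMO of partner B at B3LYP-D3(BJ)/def2-SVP, 5.1 eV, and the gap from the HOMO of partner B to the LUMO of partner A at B3LYP-D3(BJ)/def2-SVP, 5.1 eV, are about the same.

The energies remain. Energies are given in electronic energy at ωB97M-V/def2-TZVP//B3LYP-D3(BJ)/def2-SVP in the gas phase, unless something else is named, and a barrier is counted from the separated molecules. Across the whole step the calculation has a reaction energy of -53.4 kcal/mol in electronic energy between the separate, relaxed molecules of the two sides at ωB97M-V/def2-TZVP//B3LYP-D3(BJ)/def2-SVP in the gas phase. Both partners must be bent into their shapes at the saddle point. The electronic distortion energy of partner B at B3LYP-D3(BJ)/def2-SVP in the gas phase, 9.7 kcal/mol, is smaller than that of partner A, 11.5 kcal/mol. The 11.5 kcal/mol of electronic energy to distort partner A, the 9.7 kcal/mol of electronic energy to distort partner B and the electronic interaction energy of -12.3 kcal/mol between them add up to the barrier of 8.9 kcal/mol in electronic energy above the separated molecules at B3LYP-D3(BJ)/def2-SVP in the gas phase. For the climb itself the calculation gives a barrier of 20.3 kcal/mol in electronic energy above the separated molecules at ωB97M-V/def2-TZVP//B3LYP-D3(BJ)/def2-SVP in the gas phase. The blind forecast of 18.0 kcal/mol for the barrier in electronic energy above the separated molecules at ωB97M-V/def2-TZVP//B3LYP-D3(BJ)/def2-SVP in the gas phase came out 2.3 kcal/mol too low.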